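Notes to self on the amino shift in `C[CH:9](/[C:6](N)=[CH:8]/O)[NH2:5]>>C/[CH:9]=[C:6](/N)[CH:8](O)[NH2:5]`. What the forecaster could see: the two drawn structures, the list of bonds that change, the method and the medium. What it could not see: any computed energy, length or bond order.

From the drawing alone the bookkeeping is simple. In the reactant `C[CH:9]([NH2:5])/[C:6](N)=[CH:8]/O` the amino nitrogen N5 sits on the saturated carbon C9, which also carries the methyl group. C9 is joined to C6, which bears the other amino group, and C6 is double-bonded to C8, the carbon with the hydroxyl group. In the product `C/[CH:9]=[C:6](/N)[CH:8]([NH2:5])O` N5 sits on C8. So C9-N5 breaks and N5-C8 forms. C6-C8 drops to a single bond, and C9-C6 rises to a double bond. No bond to hydrogen is touched. The reacting atoms N5, C9, C6 and C8 close a ring of four atoms at the transition state.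

Now the forecast. The forecaster reasoned that a nitrogen bridging both end carbons of the three-carbon frame on one face is a shift that orbital symmetry should disfavour, so the barrier should be high. It reasoned that the amino group on C6 and the hydroxyl group on C8 would stabilise charge or radical character in the frame, which should bring the barrier down somewhat yet should leave the step hard. The forecaster judged the two ends of the reaction to be of like stability, so the transition state was expected to be central. The forecaster inferred that both carbon-nitrogen contacts should be long and close to equal. It expected the breaking one to be slightly the longer, since it thought C8 the better acceptor.

On to the computed saddle point, geometry to start with. The optimised structure has an N5-C8 distance of 1.64 Å at the transition state. The forecast of 2.00 Å for N5-C8 was 0.36 Å too long. For scale, the finished bond corresponds to an N5-C8 distance of 1.44 Å at the product end of the path. The departing contact shows a C9-N5 distance of 1.76 Å at the transition state. For this second contact, the forecast of 2.05 Å for C9-N5 was 0.29 Å too long. Its starting value is a C9-N5 distance of 1.46 Å at the reactant end of the path.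

Next question: how far has each bond come? A convention for these notes: by bond order is meant the Wiberg bond order in the IAO basis, by charge the IAO charge, at B3LYP-D3(BJ)/def2-SVP. In those terms N5-C8 stands at 73% of its change in bond order at the transition state, and C9-N5 stands at 36% of its change in bond order. The mean is worth writing down too: on average the two forming and breaking bonds stand at 54% of their change in bond order. As to where the saddle point lies on the path, the blind forecast that the transition state would be central holds: this is a central transition state.

The vibration at the saddle point is a single imaginary frequency of 547i cm-1. Within that mode C9-N5 makes up 90% of the stretching of the two forming and breaking bonds in the imaginary mode.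

Finally the energies. Convention again: unless something else is named, an energy here is an electronic energy at ωB97M-V/def2-TZVP on geometries from B3LYP-D3(BJ)/def2-SVP in the gas phase, and a barrier is counted from the minimum at the reactant end of the path. Between the two minima the calculation finds a reaction energy of -1.5 kcal/mol in electronic energy between the minima at the two ends of the path at ωB97M-V/def2-TZVP//B3LYP-D3(BJ)/def2-SVP in the gas phase. Two other functionals as a cross-check. One returns a 70.6 kcal/mol barrier in electronic energy above the minimum at the reactant end of the path at B3LYP-D3(BJ)/def2-SVP in the gas phase. The other returns a 73.5 kcal/mol barrier in electronic energy above the minimum at the reactant end of the path at M06-2X/def2-TZVP//B3LYP-D3(BJ)/def2-SVP in the gas phase. The number to keep for this step is a 71.1 kcal/mol barrier in electronic energy above the minimum at the reactant end of the path at ωB97M-V/def2-TZVP//B3LYP-D3(BJ)/def2-SVP in the gas phase. Against that value, the blind forecast of 52.0 kcal/mol for the barrier in electronic energy above the minimum at the reactant end of the path at ωB97M-V/def2-TZVP//B3LYP-D3(BJ)/def2-SVP in the gas phase was 19.1 kcal/mol too low.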